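`C=C/[CH:4]=[N+:9](/C)[CH2-:1].OC[C:8]#[CH:2]`

Swap the vinyl group on C4 for an acetyl group: what happens to the barrier of this ring closure, and what differs at the transition state?

Vinyl member as drawn: `C=C/[CH:4]=[N+:9](/C)[CH2-:1].OC[C:8]#[CH:2]>>C=C[C@H:4]1[N:9](C)[CH2:1][CH:2]=[C:8]1CO`. Acetyl member as drawn: `C/[N+:9]([CH2-:1])=[CH:4]/[C:7](C)=O.OC[C:8]#[CH:2]>>C[N:9]1[CH2:1][CH:2]=[C:8](CO)[C@@H:4]1[C:7](C)=O`.

Read the drawings before any energy. The partner `[CH:2]#[C:8]CO` is the same in both, and the same two bonds form: C4-C8 and C1-C2. The drawn product has a five-membered ring through C4, N9, C1, C2 and C8. The group that varies sits directly on C4, an atom that gains a bond. C1, the methylene end, lies on the other side of N9 and carries no varied group.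

Open questions: does the barrier move, and which way? Does anything differ at C4 at the transition state? And at C1? Where does each step end?

Convention for these notes: what follows is electronic energy at ωB97M-V/def2-TZVP on geometries from B3LYP-D3(BJ)/def2-SVP in the gas phase, with each barrier counted from the separated molecules, wherever nothing else is named. In the calculation, going from the acetyl member to the vinyl member lowers the barrier in electronic energy above the separated molecules at ωB97M-V/def2-TZVP//B3LYP-D3(BJ)/def2-SVP in the gas phase by 5.4 kcal/mol, from 4.5 kcal/mol to -0.9 kcal/mol.

Now the two saddle points. For the terms: by bond order is meant the Wiberg bond order in the IAO basis, by charge the IAO charge, at B3LYP-D3(BJ)/def2-SVP. As for position on the path, the transition state is early in both members.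

C4 carries the varied group and is one end of the new bond C4-C8. What charge sits there? On that atom, the charge on C4 at the transition state of the acetyl member, -0.20 e, is more negative than that at the transition state of the vinyl member, -0.14 e.

The other new bond is C1-C2, and its methylene end is C1. What charge sits there? The charge on C1 at the transition state of the vinyl member, -0.27 e, is more negative than that at the transition state of the acetyl member, -0.20 e.

At C8, the partner's end of C4-C8, the vinyl member has a charge of -0.09 e on C8 at the transition state of the vinyl member and the acetyl member has a charge of -0.07 e on C8 at the transition state of the acetyl member. Across the remaining measures, the two members are about the same in the mean share of their change in bond order that the two forming bonds have made, the charge on C2 and the synchronicity, all at the transition state.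

Where does each step end, with the new ring closed? On the product side, the reaction energy in electronic energy between the separate, relaxed molecules of the two sides at ωB97M-V/def2-TZVP//B3LYP-D3(BJ)/def2-SVP in the gas phase for the vinyl member, -83.9 kcal/mol, is lower than that for the acetyl member, -75.7 kcal/mol.

One more barrier comparison: the barrier in electronic energy above the separated molecules at B3LYP-D3(BJ)/def2-SVP in the gas phase for the vinyl member, -3.1 kcal/mol, is lower than that for the acetyl member, 1.0 kcal/mol.

Does the charge on C1 go along with the barrier in this pair?

In this pair the lower barrier in electronic energy above the separated molecules at ωB97M-V/def2-TZVP//B3LYP-D3(BJ)/def2-SVP in the gas phase goes with the more negative charge on C1 at the transition state.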